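`C/[CH:7]=[CH:2]/[CH:3]=[CH2:9].CO/[CH:5]=[CH:8]/[N+](=O)[O-]`

Two bonds have to be made: C9-C5 forms and C7-C8 forms. Nothing is broken outright. Within the diene `C/[CH:7]=[CH:2]/[CH:3]=[CH2:9]`, C9-C3 drops to a single bond and C2-C7 drops to a single bond, while C3-C2 rises to a double bond. In the nitroalkene `CO/[CH:5]=[CH:8]/[N+](=O)[O-]`, C5-C8 drops to a single bond. C5 carries the methoxy group, C8 the nitro group, and C7 the methyl group.

What comes out of this? The product `CO[C@@H]1CC=C[C@H](C)[C@H]1[N+](=O)[O-]` is a cyclohexene with the methoxy, nitro and methyl groups on three neighbouring ring carbons.

What does the saddle point look like? The reacting atoms form a ring of six atoms there, and the approach is exo. This saddle point and the minima on both sides of it were optimised at B3LYP-D3(BJ)/def2-SVP in the gas phase. Every other level named below is a single point on those same structures.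

How high is the barrier, and how does the number depend on the level that is asked? A convention comes before any answer: energies are given in electronic energy at B3LYP-D3(BJ)/def2-SVP in the gas phase, unless something else is named, and a barrier is counted from the separated molecules.

What does keeping B3LYP-D3(BJ) and changing only the basis set do? Here, set against B3LYP-D3(BJ)/def2-SVP, B3LYP-D3(BJ)/def2-TZVP//B3LYP-D3(BJ)/def2-SVP raises the barrier, counted from the separated molecules, by 5.0 kcal/mol, both in electronic energy in the gas phase.

What happens on turning to the two M06-2X levels? For the one with the Pople basis set, set against B3LYP-D3(BJ)/def2-SVP, M06-2X/6-31G(d)//B3LYP-D3(BJ)/def2-SVP raises the barrier, counted from the separated molecules, by 1.6 kcal/mol, both in electronic energy in the gas phase. For its companion, set against B3LYP-D3(BJ)/def2-SVP, M06-2X/def2-TZVP//B3LYP-D3(BJ)/def2-SVP raises the barrier, counted from the separated molecules, by 6.2 kcal/mol, both in electronic energy in the gas phase.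

And the remaining level? In that case, set against B3LYP-D3(BJ)/def2-SVP, ωB97X-D/6-311+G(d,p)//B3LYP-D3(BJ)/def2-SVP raises the barrier, counted from the separated molecules, by 5.7 kcal/mol, both in electronic energy in the gas phase.

Which barriers stand behind these shifts? Listed in the same order of levels, the barrier in electronic energy above the separated molecules in the gas phase, always with the saddle point and the minima on both sides as optimised at B3LYP-D3(BJ)/def2-SVP, comes to 13.3 kcal/mol at B3LYP-D3(BJ)/def2-SVP, 18.3 kcal/mol at B3LYP-D3(BJ)/def2-TZVP, 14.9 kcal/mol at M06-2X/6-31G(d), 19.5 kcal/mol at M06-2X/def2-TZVP and 19.0 kcal/mol at ωB97X-D/6-311+G(d,p).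

What does the ring closure return once the two new bonds are made? The geometry's own level yields a reaction energy of -41.3 kcal/mol in electronic energy between the separate, relaxed molecules of the two sides at B3LYP-D3(BJ)/def2-SVP in the gas phase. With the other basis set the calculation finds a reaction energy of -33.7 kcal/mol in electronic energy between the separate, relaxed molecules of the two sides at B3LYP-D3(BJ)/def2-TZVP//B3LYP-D3(BJ)/def2-SVP in the gas phase. The M06-2X pair comes next, with a reaction energy of -48.2 kcal/mol in electronic energy between the separate, relaxed molecules of the two sides at M06-2X/6-31G(d)//B3LYP-D3(BJ)/def2-SVP in the gas phase and then a reaction energy of -41.8 kcal/mol in electronic energy between the separate, relaxed molecules of the two sides at M06-2X/def2-TZVP//B3LYP-D3(BJ)/def2-SVP in the gas phase. The remaining single points show a reaction energy of -45.0 kcal/mol in electronic energy between the separate, relaxed molecules of the two sides at ωB97X-D/6-311+G(d,p)//B3LYP-D3(BJ)/def2-SVP in the gas phase.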